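I start at the reactant end of the path, where nothing has moved yet and both molecules are still intact. The whole step, with its reacting atoms labelled, is `O=[C:2]=[CH:9]Cl.C1COC(C[CH:5]=[O:7])O1>>O=[C:2]1[C@@H:9](Cl)[C@H:5](CC2OCCO2)[O:7]1`. The step drawn here, read from left to right, is a [2+2] cycloaddition of a ketene with a carbonyl compound to a beta-lactone.

The ketene is `O=[C:2]=[CH:9]Cl`. Its C2 is the central carbon of the unit, with a double bond to an unlabelled oxygen and a second double bond to C9. C9 carries one chlorine and one hydrogen, so the chlorine stands directly on a reacting atom. The carbon-chlorine bond stays as drawn from one end of the step to the other.

The carbonyl compound is `C1COC(C[CH:5]=[O:7])O1`, an aldehyde. C5 is the aldehyde carbon: it has one hydrogen, a double bond to O7 and a bond to a methylene group. That methylene group links to the acetal carbon, so the acetal stands one carbon away from C5. The acetal ring has five members: two oxygens, two methylene carbons and the carbon that bears the chain. None of its atoms carries a label, and none of its bonds changes in this step.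

Two bonds form. C9-C5 is a new bond from the chlorine-bearing carbon of the ketene to the aldehyde carbon. C2-O7 is a new bond from the central carbon of the ketene to the aldehyde oxygen. In the same step C9-C2 drops to a single bond and C5-O7 drops to a single bond. The double bond from C2 to the unlabelled oxygen stays in place, and that oxygen ends up as the carbonyl oxygen of the product.

The product is `O=[C:2]1[C@@H:9](Cl)[C@H:5](CC2OCCO2)[O:7]1`. It has a four-membered ring of three carbons and one oxygen. Going round it, the atoms are C2, C9, C5 and O7, and O7 closes back onto C2. C2 is now the carbonyl carbon of the ring. C9 keeps its chlorine and its hydrogen. C5 keeps its hydrogen and the methylene chain to the acetal, so the chlorine and the chain stand on neighbouring ring carbons. C9 and C5 are both drawn as defined stereocentres in the product.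

Energies are electronic, at B3LYP-D3(BJ)/def2-SVP in the gas phase, counted from the complex of the two partners; how far a bond has come means the share made of its change in Wiberg bond order between the path's two ends. This step's barrier is 19.4 kcal/mol and its reaction energy -30.2 kcal/mol. The saddle point in numbers: C9-C5 2.39 Å (bond order 0.27) and C2-O7 1.73 Å (bond order 0.48). The 342 steps of its class, computed alike, have a median of 34% for how far the two forming bonds have come at the saddle point, and eight of ten lie between 29% and 41%; here it is 36% on the mean: this step lies inside that span. Up to a reaction energy of -30.7 kcal/mol, their median, these steps make up the more downhill half, with saddle points at a median of 32%; the other half at 36%: 4 points apart, the more downhill half the less far along, but step by step the tie is weak (a correlation of +0.33 between reaction energy and progress; under +0.50): in this class the two halves do not part clearly; this step is of the less downhill half. Over 87 classes computed alike the classes' saddle points lie at a median of 27% in the most downhill third of the classes, by their median reaction energies (-107.9 kcal/mol to -31.5 kcal/mol), of 39% in the middle third and of 51% in the third at the uphill end (-9.5 kcal/mol to +39.7 kcal/mol); this step's class, at -30.7 kcal/mol, stands in the middle third; for related steps textbooks know this direction, the more downhill the earlier the saddle point, as the Hammond postulate. In this step's class the bonds have come within 7 points of the class's median in eight of ten or more of the steps: so much to allow for on a next step of the class.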